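Student: When somebody quotes the barrier of this cycloaddition, which number do they mean?

Tutor: Let us begin with the two molecules as drawn. In `CC[C:8]#[N+:6][O-:4]` the carbon C8 carries an ethyl group and is triply bonded to N6, which bears a formal positive charge; O4, with the formal negative charge, ends the chain. In `O=C1C=CC(=O)[CH:1]=[C:3]1Cl` the reacting double bond is C3-C1 of a six-membered ring. C3 bears the chlorine, C1 bears a hydrogen, and each of them has a ring carbonyl carbon as its neighbour. The product is `CC[C:8]1=[N:6][O:4][C@@H:1]2C(=O)C=CC(=O)[C@:3]12Cl`. Two bonds form: C8-C3 is a new bond, and O4-C1 is a new bond. C8-N6 drops to a double bond and C3-C1 drops to a single bond. At the transition state the reacting atoms form a ring of five atoms.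

How high is the saddle point above the two molecules? And does that height stay put when the method is changed? A convention is needed to begin with: energies are given in electronic energy at ωB97M-V/def2-TZVP//B3LYP-D3(BJ)/def2-SVP in the gas phase, unless something else is named, and a barrier is counted from the separated molecules.

With that convention the step has a 9.5 kcal/mol barrier in electronic energy above the separated molecules at ωB97M-V/def2-TZVP//B3LYP-D3(BJ)/def2-SVP in the gas phase.

Now hold every geometry fixed and change only the method for the energy. Side by side, keeping the structures of the saddle point and of the minima on both sides as B3LYP-D3(BJ)/def2-SVP gave them, the barrier in electronic energy above the separated molecules in the gas phase is 4.5 kcal/mol at B3LYP-D3(BJ)/def2-SVP, 13.9 kcal/mol at B3LYP/6-31G(d), 4.1 kcal/mol at PBE0-D3(BJ)/def2-SVP and 9.5 kcal/mol at ωB97M-V/def2-TZVP.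

Each of these can be set against the method that produced the geometries. For one of them, going from B3LYP-D3(BJ)/def2-SVP to B3LYP/6-31G(d)//B3LYP-D3(BJ)/def2-SVP, in electronic energy in the gas phase, raises the barrier, counted from the separated molecules, by 9.4 kcal/mol. For the other, going from B3LYP-D3(BJ)/def2-SVP to PBE0-D3(BJ)/def2-SVP//B3LYP-D3(BJ)/def2-SVP, in electronic energy in the gas phase, moves the barrier, counted from the separated molecules, by 0.4 kcal/mol, which counts as about the same.

What does a surrounding medium do to the same saddle point? Take acetonitrile to start: going from the gas phase to a conductor-like polarizable continuum model of acetonitrile at B3LYP-D3(BJ)/def2-SVP, in electronic energy, raises the barrier, counted from the separated molecules, by 2.6 kcal/mol. With the other model of that solvent, going from the gas phase to the SMD (solvation model based on density) continuum model of acetonitrile at B3LYP-D3(BJ)/def2-SVP, in electronic energy, raises the barrier, counted from the separated molecules, by 3.0 kcal/mol. Turning to toluene, going from the gas phase to a conductor-like polarizable continuum model of toluene at B3LYP-D3(BJ)/def2-SVP, in electronic energy, raises the barrier, counted from the separated molecules, by 1.4 kcal/mol. Finally, going from the gas phase to the SMD (solvation model based on density) continuum model of toluene at B3LYP-D3(BJ)/def2-SVP, in electronic energy, raises the barrier, counted from the separated molecules, by 2.8 kcal/mol.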